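In `[F:3][C:2][F:7].CC(=O)C(C)(C)[C:6]#[CH:1]>>CC(=O)C(C)(C)[C:6]1=[CH:1][C@@:2]1([F:3])[F:7]`, what has to happen to C2-C1 and C2-C6?

As drawn, from left to right, this step is an addition of a singlet carbene to an alkyne (a cyclopropene forms).

Two bonds form, C2-C1 and C2-C6, and C2 stands in both. The drawing has no bond that breaks. C2 is the carbon of difluorocarbene, a neutral molecule of three atoms in which C2 has two bonds, one to F3 and one to F7. C1 and C6 are the two ends of the triple bond of the other molecule, a terminal alkyne. C1 is the end that carries a hydrogen. C6 is bonded to a carbon that bears two methyl groups and an acetyl group. In the product, C1, C2 and C6 make up a ring of three carbons. C1-C6, drawn triple in the alkyne, is drawn double there, inside that ring. C2 is a ring carbon with four bonds: to C1, to C6, to F3 and to F7.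

All barriers rest on electronic energies from B3LYP-D3(BJ)/def2-SVP; every structure stays as optimised in the gas phase; a solvent model changes the energy alone; the zero of every barrier is the separated molecules. The barrier of this step is 4.8 kcal/mol in a conductor-like polarizable continuum model of acetonitrile, 2.8 kcal/mol in the SMD (solvation model based on density) continuum model of acetonitrile: the change of model shifts the barrier by -2.0 kcal/mol. In the class as counted, 95 steps, the barrier shifts by a median of -1.9 kcal/mol, in eight of ten steps by -2.2 kcal/mol to -1.3 kcal/mol; this step is one of the counted; it lies within that span. Turning to a further step of this class, the estimate of the barrier in the SMD model of acetonitrile is the value in the conductor-like model of acetonitrile less 1.9 kcal/mol; the margin that goes with the estimate is 0.6 kcal/mol, the farthest that the span runs from its median; the margin takes up the spread of the shift: how near a continuum model comes to a real solvent is another matter. With this step's own numbers the rule reads 4.8 kcal/mol less 1.9 kcal/mol, or 2.9 kcal/mol, beside 2.8 kcal/mol computed in the SMD model of acetonitrile; the gap, 0.1 kcal/mol, lies inside the margin; without the 1.9 kcal/mol of the rule the gap is 2.0 kcal/mol. On the same geometries the more reliable ωB97M-V/def2-TZVP puts this step's gas-phase barrier 7.6 kcal/mol higher than B3LYP-D3(BJ)/def2-SVP does.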